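`CC(=O)c1ccc([C@H:3]2[CH:7]=[CH:4][CH2:8][O:2][S@@:6]2=O)cc1`

C3-S6 and C8-O2 are the two bonds that have to break in `CC(=O)c1ccc([C@H:3]2[CH:7]=[CH:4][CH2:8][O:2][S@@:6]2=O)cc1>>CC(=O)c1ccc(/[CH:3]=[CH:7]/[CH:4]=[CH2:8])cc1.O=[S:6]=[O:2]`. No pair of atoms that were apart gets joined; the other changes stay on bonds already drawn. C3-C7 rises to a double bond, C4-C8 rises to a double bond, and C7-C4 drops to a single bond. O2-S6 rises to a double bond, and that oxygen and sulfur leave as sulfur dioxide. The ring as drawn has six atoms: C3, C7, C4, C8, O2 and S6. C3 also carries the aryl ring with its acetyl group, and that part comes through unchanged. As drawn, from left to right, this step is a retro-hetero-Diels-Alder loss of sulfur dioxide from a sultine to a diene.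

A synthetic chemist wants to know what this costs. How high is the barrier, and how far does that figure depend on the level chosen? Does the reaction cost energy or release it at each level? At the saddle point the reacting atoms form a ring of six atoms, and the shape is exo. That saddle point and the minima on both sides were optimised at B3LYP-D3(BJ)/def2-SVP; every other level here is a single point on those geometries.

Unless something else is named, an energy here is an electronic energy at B3LYP-D3(BJ)/def2-SVP in the gas phase, and a barrier is counted from the reactant at its lowest located minimum.

Begin with the two levels that change the basis set alone. Set against B3LYP-D3(BJ)/def2-SVP, B3LYP-D3(BJ)/6-31G(d)//B3LYP-D3(BJ)/def2-SVP moves the barrier, counted from the reactant at its lowest located minimum, by 0.5 kcal/mol, which counts as about the same, both in electronic energy in the gas phase. Set against B3LYP-D3(BJ)/def2-SVP, B3LYP-D3(BJ)/def2-TZVP//B3LYP-D3(BJ)/def2-SVP lowers the barrier, counted from the reactant at its lowest located minimum, by 3.4 kcal/mol, both in electronic energy in the gas phase.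

Two levels remain, and each changes both functional and basis set. Set against B3LYP-D3(BJ)/def2-SVP, ωB97X-D/def2-TZVP//B3LYP-D3(BJ)/def2-SVP raises the barrier, counted from the reactant at its lowest located minimum, by 6.4 kcal/mol, both in electronic energy in the gas phase. Set against B3LYP-D3(BJ)/def2-SVP, ωB97M-V/def2-TZVP//B3LYP-D3(BJ)/def2-SVP raises the barrier, counted from the reactant at its lowest located minimum, by 8.1 kcal/mol, both in electronic energy in the gas phase.

Now the heights themselves, in the same order. The starting figure is a 17.3 kcal/mol barrier in electronic energy above the reactant at its lowest located minimum at B3LYP-D3(BJ)/def2-SVP in the gas phase. The first change of basis set leaves the step with a 16.8 kcal/mol barrier in electronic energy above the reactant at its lowest located minimum at B3LYP-D3(BJ)/6-31G(d)//B3LYP-D3(BJ)/def2-SVP in the gas phase. The second gives it a 13.9 kcal/mol barrier in electronic energy above the reactant at its lowest located minimum at B3LYP-D3(BJ)/def2-TZVP//B3LYP-D3(BJ)/def2-SVP in the gas phase. Of the remaining two, the calculation has a 23.7 kcal/mol barrier in electronic energy above the reactant at its lowest located minimum at ωB97X-D/def2-TZVP//B3LYP-D3(BJ)/def2-SVP in the gas phase. Beside that stands a 25.4 kcal/mol barrier in electronic energy above the reactant at its lowest located minimum at ωB97M-V/def2-TZVP//B3LYP-D3(BJ)/def2-SVP in the gas phase.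

What about the two sides of the equation? Counting the diene and sulfur dioxide against the sultine, the calculation arrives at a reaction energy in electronic energy between the separate, relaxed molecules of the two sides at B3LYP-D3(BJ)/def2-SVP in the gas phase that comes to 10.9 kcal/mol. Next comes a reaction energy in electronic energy between the separate, relaxed molecules of the two sides at B3LYP-D3(BJ)/6-31G(d)//B3LYP-D3(BJ)/def2-SVP in the gas phase that comes to 9.4 kcal/mol. The same pair of sides has a reaction energy in electronic energy between the separate, relaxed molecules of the two sides at B3LYP-D3(BJ)/def2-TZVP//B3LYP-D3(BJ)/def2-SVP in the gas phase that comes to -0.1 kcal/mol. After that stands a reaction energy in electronic energy between the separate, relaxed molecules of the two sides at ωB97X-D/def2-TZVP//B3LYP-D3(BJ)/def2-SVP in the gas phase that comes to 2.5 kcal/mol. The remaining level has a reaction energy in electronic energy between the separate, relaxed molecules of the two sides at ωB97M-V/def2-TZVP//B3LYP-D3(BJ)/def2-SVP in the gas phase that comes to 6.0 kcal/mol.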